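What does the drawing itself hold? The step as drawn is `CC(C)C[C:1]1=[C:2](C)[CH2:5][N:4]=[N:6][CH2:3]1>>CC(C)C[C:1]([C:2](C)=[CH2:5])=[CH2:3].[N:6]#[N:4]`. The reactant is a ring of six atoms, with a double bond between C1 and C2 and another between N4 and N6. C1 carries an isobutyl group and C2 a methyl group. C3 and C5 are methylene groups: C3 is joined to N6, C5 to N4. The two substituents stand one atom away from the carbons that lose nitrogen.

What has to change? C3-N6 breaks and C5-N4 breaks. C3-C1 rises to a double bond, C2-C5 rises to a double bond, and C1-C2 drops to a single bond. N4-N6 rises to a triple bond. The step drawn here, read from left to right, is a retro-Diels-Alder loss of dinitrogen from a 3,6-dihydropyridazine to a diene.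

That much the structures settle. How high is the barrier at the level of the geometries, and what do other levels give for the same saddle point? How far apart do those numbers lie?

The saddle point and the minima on both sides were optimised at B3LYP-D3(BJ)/def2-SVP, and every other level here is a single point on those geometries. Barriers are counted from the reactant at its lowest located minimum; unless something else is named they are given in electronic energy, in the gas phase, at B3LYP-D3(BJ)/def2-SVP. The calculation finds a 12.8 kcal/mol barrier in electronic energy above the reactant at its lowest located minimum at B3LYP-D3(BJ)/def2-SVP in the gas phase. For the whole step it has a reaction energy of -28.9 kcal/mol in electronic energy between the separate, relaxed molecules of the two sides at B3LYP-D3(BJ)/def2-SVP in the gas phase.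

What becomes of these numbers when the energies are taken again on the same structures? One set of single points yields a 15.0 kcal/mol barrier in electronic energy above the reactant at its lowest located minimum at M06-2X/6-31G(d)//B3LYP-D3(BJ)/def2-SVP in the gas phase. The whole step there carries a reaction energy of -29.6 kcal/mol in electronic energy between the separate, relaxed molecules of the two sides at M06-2X/6-31G(d)//B3LYP-D3(BJ)/def2-SVP in the gas phase. A sceptic wants the shift stated outright: in electronic energy in the gas phase, the change from B3LYP-D3(BJ)/def2-SVP to M06-2X/6-31G(d)//B3LYP-D3(BJ)/def2-SVP raises the barrier, counted from the reactant at its lowest located minimum, by 2.3 kcal/mol.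

Another set of single points yields a 14.5 kcal/mol barrier in electronic energy above the reactant at its lowest located minimum at M06-2X/6-311+G(d,p)//B3LYP-D3(BJ)/def2-SVP in the gas phase. The whole step comes out with a reaction energy of -34.2 kcal/mol in electronic energy between the separate, relaxed molecules of the two sides at M06-2X/6-311+G(d,p)//B3LYP-D3(BJ)/def2-SVP in the gas phase. And the shift for this level? In electronic energy in the gas phase, the change from B3LYP-D3(BJ)/def2-SVP to M06-2X/6-311+G(d,p)//B3LYP-D3(BJ)/def2-SVP raises the barrier, counted from the reactant at its lowest located minimum, by 1.8 kcal/mol.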